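Leave the energies aside for a moment and look at the structures: `Clc1ccccc1[N:5]=[C:10]=[N:3]c1ccccc1Cl.[O:9]=[CH:8][OH:7]>>Clc1ccccc1[NH:5]/[C:10](=[N:3]/c1ccccc1Cl)[O:9][CH:8]=[O:7]`. What sits on the reacting atoms? C10 carries nothing but two nitrogens, N5 and N3, each joined to it by a double bond. Each of those nitrogens bears a benzene ring with a chlorine on the ring carbon next to the one attached to nitrogen. In the acid, C8 carries one hydrogen, the doubly bonded O9 and the singly bonded O7, and O7 bears H7.

As drawn, from left to right, this step is an addition of a carboxylic acid to a carbodiimide over a ring of six, giving the O-acylisourea.

Which bonds have to change? Read them off the two sides. N5-H7 forms, C10-O9 forms, and O7-H7 breaks. N5-C10 drops to a single bond, O9-C8 drops to a single bond, and C8-O7 rises to a double bond. Notice what that does to the acid: the oxygen that carried the hydrogen ends up doubly bonded to C8, and the doubly bonded oxygen ends up on C10.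

The saddle point and the minima on both sides were optimised at B3LYP-D3(BJ)/def2-SVP, and every other level you meet today is a single point on those geometries. That leaves two open questions. How high is the barrier for this step? And how far does the number differ from level to level?

Let us set the convention: here the level is B3LYP-D3(BJ)/def2-SVP in the gas phase, energies are told in electronic energy and a barrier is measured from the separated molecules, save where something else is named. For this step the calculation finds a barrier that comes to 4.3 kcal/mol above the separated molecules, in electronic energy at B3LYP-D3(BJ)/def2-SVP in the gas phase. Across the step as a whole you have a reaction energy that comes to -18.3 kcal/mol between the separate, relaxed molecules of the two sides, in electronic energy at B3LYP-D3(BJ)/def2-SVP in the gas phase.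

Now stay with the same functional and take the next basis set. What do you get? The answer is a barrier that comes to 10.3 kcal/mol above the separated molecules, in electronic energy at B3LYP-D3(BJ)/def2-TZVP//B3LYP-D3(BJ)/def2-SVP in the gas phase, beside a reaction energy that comes to -12.2 kcal/mol between the separate, relaxed molecules of the two sides, in electronic energy at B3LYP-D3(BJ)/def2-TZVP//B3LYP-D3(BJ)/def2-SVP in the gas phase. And the shift? Set against B3LYP-D3(BJ)/def2-SVP, B3LYP-D3(BJ)/def2-TZVP//B3LYP-D3(BJ)/def2-SVP raises the barrier, counted from the separated molecules, by 6.0 kcal/mol; both barriers are in electronic energy in the gas phase.

Next, change the functional and the basis set in one move. What stands there? This time you read a barrier that comes to 11.4 kcal/mol above the separated molecules, in electronic energy at ωB97X-D/6-311+G(d,p)//B3LYP-D3(BJ)/def2-SVP in the gas phase, beside a reaction energy that comes to -15.5 kcal/mol between the separate, relaxed molecules of the two sides, in electronic energy at ωB97X-D/6-311+G(d,p)//B3LYP-D3(BJ)/def2-SVP in the gas phase. And the shift this time? Set against B3LYP-D3(BJ)/def2-SVP, ωB97X-D/6-311+G(d,p)//B3LYP-D3(BJ)/def2-SVP raises the barrier, counted from the separated molecules, by 7.1 kcal/mol; both barriers are in electronic energy in the gas phase.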